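`C[Si](C)(C)C[C@H:2]1[C:5](=O)[CH:8]=[C:3]1C(F)(F)F`

Which bonds have to be made and which broken among C2, C3, C5 and C8 in `C[Si](C)(C)C[C@H:2]1[C:5](=O)[CH:8]=[C:3]1C(F)(F)F>>C[Si](C)(C)C/[CH:2]=[C:3](\C(F)(F)F)[CH:8]=[C:5]=O`? The step drawn here, read from left to right, is an electrocyclic ring opening of a cyclobutenone to a vinylketene.

Start on the left. You have a four-membered ring of four carbons, C2, C5, C8 and C3, linked in that order and closed by the bond from C3 back to C2. C5 carries the ring's carbonyl oxygen, and C8 and C3 share the ring's double bond. What sits on these atoms? C2 is a stereocentre with one hydrogen and a trimethylsilylmethyl group: a methylene links C2 to a silicon that carries three methyl groups. C5 bears nothing beyond its oxygen. C8 bears one hydrogen, and C3 bears the trifluoromethyl group.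

Now count the changes. Is a bond made between two atoms that were apart? No: each pair bonded on the right is already bonded on the left. One bond breaks, C5-C2, and this is the bond that opens the ring. C5-C8 rises to a double bond. C3-C2 rises to a double bond. C8-C3 drops to a single bond.

What stands on the right? An open chain with a ketene end, where C5 is doubly bonded to both its oxygen and C8, and a new double bond between C3 and C2. As drawn, the trimethylsilylmethyl group on C2 and the trifluoromethyl group on C3 stand cis across that new double bond.

Counted from the reactant at its lowest located minimum: electronic energies, gas phase, geometries from B3LYP-D3(BJ)/def2-SVP throughout. Between M06-2X/def2-TZVP and ωB97M-V/def2-TZVP this step's barrier moves by +0.9 kcal/mol: from 25.8 kcal/mol to 26.7 kcal/mol. The class's own record, 578 steps computed alike: a median move of +0.8 kcal/mol, eight of ten from +0.4 kcal/mol to +1.2 kcal/mol: this step lies inside that span. In eight of ten or more of these steps the class's median, added to the barrier at M06-2X/def2-TZVP, gave the barrier at ωB97M-V/def2-TZVP to within 0.4 kcal/mol: on a next step of the class computed alike allow for that much. Tried on this step: 26.6 kcal/mol expected, 26.7 kcal/mol found at ωB97M-V/def2-TZVP: off by 0.1 kcal/mol, inside the allowance.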